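Start with what sits where in the reaction as drawn: `C[SiH:6](C)[C@H:5]1[CH:3]=[CH:7][CH:2]=[C:4]1c1ccc(F)cc1>>C[SiH:6](C)[C@@H:3]1[CH:5]=[C:4](c2ccc(F)cc2)[CH:2]=[CH:7]1`. In the reactant the dimethylsilyl group stands on C5, and C5 is bonded to C4, which carries the fluorophenyl ring. The other ring neighbour of C5 is C3, which bears only a hydrogen. In the product the silyl group stands on C3, flanked by C5 and C7, which carry only hydrogens. The ring has five carbons, and the fluorophenyl ring stays on C4.

What has to change? Si6-C3 forms and Si6-C5 breaks. C5-C4 rises to a double bond and C7-C2 rises to a double bond; C3-C7 drops to a single bond and C2-C4 drops to a single bond. As drawn, from left to right, this step is a [1,5]-sigmatropic shift of a silyl group around a cyclopentadiene ring.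

What would you forecast from these structures alone? The forecaster reasoned that a large, polarizable silicon atom would bridge C5 and C3 with ease. It thought that weak bonds from silicon to carbon would redistribute readily. It expected a low barrier on those grounds. The forecaster reasoned that a silyl group beside the aryl-bearing C4 would sit uncomfortably. It expected relief on C3, and that the product would be slightly more stable than the reactant. The aryl group's conjugation should change only marginally, so the forecaster expected a mildly exothermic step.

Now for the numbers. What follows is electronic energy at ωB97M-V/def2-TZVP on geometries from B3LYP-D3(BJ)/def2-SVP in the gas phase wherever nothing else is named, with each barrier counted from the reactant at its lowest located minimum.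

How high is the climb? The calculation gives a barrier in electronic energy above the reactant at its lowest located minimum at ωB97M-V/def2-TZVP//B3LYP-D3(BJ)/def2-SVP in the gas phase that comes to 13.5 kcal/mol. The blind forecast of 15.0 kcal/mol for the barrier in electronic energy above the reactant at its lowest located minimum at ωB97M-V/def2-TZVP//B3LYP-D3(BJ)/def2-SVP in the gas phase lies 1.5 kcal/mol over the calculated value and counts as a hit.

Does that figure depend on the kind of energy you quote? Go through the kinds in turn. The next one gives a barrier in electronic energy with zero-point energy above the reactant at its lowest located minimum at ωB97M-V/def2-TZVP//B3LYP-D3(BJ)/def2-SVP in the gas phase that comes to 13.3 kcal/mol.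

What is the enthalpy of activation? It is the heat taken up at constant pressure in going from the reactant to the saddle point. For this step you get a barrier in enthalpy above the reactant at its lowest located minimum at ωB97M-V/def2-TZVP//B3LYP-D3(BJ)/def2-SVP in the gas phase that comes to 12.9 kcal/mol.

Then comes a barrier in free energy (harmonic, 1 atm) above the reactant at its lowest located minimum at ωB97M-V/def2-TZVP//B3LYP-D3(BJ)/def2-SVP in the gas phase that comes to 13.7 kcal/mol. The treatment of the low modes gives a barrier in free energy (low modes after Grimme, 1 atm) above the reactant at its lowest located minimum at ωB97M-V/def2-TZVP//B3LYP-D3(BJ)/def2-SVP in the gas phase that comes to 13.6 kcal/mol. With the standard state changed, the harmonic treatment gives a barrier in free energy (harmonic, 1 M) above the reactant at its lowest located minimum at ωB97M-V/def2-TZVP//B3LYP-D3(BJ)/def2-SVP in the gas phase that comes to 13.7 kcal/mol. The treatment after Grimme gives a barrier in free energy (low modes after Grimme, 1 M) above the reactant at its lowest located minimum at ωB97M-V/def2-TZVP//B3LYP-D3(BJ)/def2-SVP in the gas phase that comes to 13.6 kcal/mol.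

Where does the step lead? The path closes on a 1.2 kcal/mol reaction energy in electronic energy between the minima at the two ends of the path at ωB97M-V/def2-TZVP//B3LYP-D3(BJ)/def2-SVP in the gas phase. The geometry optimisation has a 2.0 kcal/mol reaction energy in electronic energy between the minima at the two ends of the path at B3LYP-D3(BJ)/def2-SVP in the gas phase. The two sides show a 1.2 kcal/mol reaction energy in electronic energy between the separate, relaxed molecules of the two sides at ωB97M-V/def2-TZVP//B3LYP-D3(BJ)/def2-SVP in the gas phase. The blind forecast of -1.5 kcal/mol for the reaction energy in electronic energy between the separate, relaxed molecules of the two sides at ωB97M-V/def2-TZVP//B3LYP-D3(BJ)/def2-SVP in the gas phase lies 2.7 kcal/mol under the calculated value.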